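`c1ccc(Oc2cn[c:1]([N:8]=[N+:4]=[N-:2])[n:5]c2)cc1`

I have one bond to make, N5-N2, and nothing to break outright, in this reaction: `c1ccc(Oc2cn[c:1]([N:8]=[N+:4]=[N-:2])[n:5]c2)cc1>>c1ccc(Oc2cn[c:1]3[n:8][n:4][n:2][n:5]3c2)cc1`. As drawn, from left to right, this step is an azide-tetrazole ring closure.

I read the left side. The six-membered ring has two nitrogens, and C1 stands between them. One of them is N5. C1 carries the azide chain, which runs N8, N4, N2. N4 bears the formal plus charge and N2 the formal minus charge. The phenoxy group stands on the ring carbon across from C1. None of its bonds is on my list of changes, and I leave it there.

Now the right side. N2 is bonded to N5, so a five-membered ring closes. I count its atoms: C1, N8, N4, N2, N5. That ring shares C1 and N5 with the six-membered ring. On the left, N5 has two neighbours, C1 and a ring carbon. On the right it has three, those two and N2. N2 goes from one neighbour, N4, to two, N4 and N5. The formal charges of the left side are gone on the right.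

Further bonds stay in place and still change. I need a measure for them. The bond orders are of Wiberg's kind, in the IAO basis. In the calculation the order of C1-N8 goes up and the order of N4-N2 goes down. In the drawing, with the rings in Kekulé form, N4-N2 is double on both sides, while C1-N8 becomes double and N8-N4 and C1-N5 become single. That completes the list of bonds.

My questions are now plain. How high is the climb? Where on the path does the transition state lie? How many stages does the path have? And where does the new bond stand along the way?

I need energies from here on. The level is B3LYP-D3(BJ)/def2-SVP in the gas phase and the energies are given in electronic energy, unless something else is named; a barrier is counted from the minimum at the reactant end of the path.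

I begin on the climb and watch the gap between N5 and N2, the atoms of the new bond. At 23% of the stretch of the path in which the bonds change the electronic energy at B3LYP-D3(BJ)/def2-SVP in the gas phase is 22.6 kcal/mol above the minimum at the reactant end of the path, with N5-N2 at 2.18 Å (bond order 0.22).

Next I look for the top of the path. The calculation finds a 25.4 kcal/mol barrier in electronic energy above the minimum at the reactant end of the path at B3LYP-D3(BJ)/def2-SVP in the gas phase. The same climb also comes out as a 24.3 kcal/mol barrier in electronic energy above the minimum at the reactant end of the path at ωB97M-V/def2-TZVP//B3LYP-D3(BJ)/def2-SVP in the gas phase.

Where does that top stand? The transition state lies at 49% of the stretch of the path in which the bonds change. Judged by how far the bond changes have come, the transition state is early.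

How many stages are there? The path has a single stage.

Now the new bond again. Where on the path is it midway through its change? N5-N2 is half changed at 59% of the stretch of the path in which the bonds change.

I go on past the top and look at N5 and N2 once more. At 97% of the stretch of the path in which the bonds change the electronic energy at B3LYP-D3(BJ)/def2-SVP in the gas phase is 11.5 kcal/mol above the minimum at the reactant end of the path, with N5-N2 at 1.43 Å (bond order 1.11).

At 97% of that stretch the path is not yet at its end: the energy there lies 5.0 kcal/mol above the minimum at the product end of the path. The calculation gives a reaction energy of 6.5 kcal/mol in electronic energy between the minima at the two ends of the path at B3LYP-D3(BJ)/def2-SVP in the gas phase.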